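Which bonds have to be made and broken when this nitrile imine becomes an azine, `C[C:3]([CH3:4])=[CH:1][N-:10][N+:8]#[C:6]c1ccc(Cl)cc1>>C[C:3](=[CH2:4])/[CH:1]=[N:10]\[N:8]=[CH:6]\c1ccc(Cl)cc1`?

H4-C6 is the bond that has to be made, and H4-C4 is the bond that has to be broken. The step drawn here, read from left to right, is a [1,6] shift of hydrogen from a methyl group, cis to the dipole on the far carbon of the vinyl group, to the nitrile carbon of an N-vinyl nitrile imine, giving an azine. This shift is one of two rival steps of this nitrile imine, and this calculation does not show it to beat the other, ring closure to a 4H-pyrazole.

Let us read the left side with care. The nitrile imine is an open chain with formal charges in its drawing: N8 bears the plus charge and N10 the minus charge. N8-C6 is drawn as a triple bond, C3-C1 as a double bond and C1-N10 as a single bond. C6 carries the para-chlorophenyl ring and has no hydrogen on this side. C4 is a methyl carbon on C3, and H4 is one of its three hydrogens; a second methyl group stands on C3 as well.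

Now the right side. The azine carries no formal charge. C6 holds the former H4 beside the ring, and N8-C6 is drawn as a double bond. C4 is a terminal methylene carbon with two hydrogens, and C4-C3 rises to a double bond. C3-C1 drops to a single bond. C1-N10 rises to a double bond.

A single level serves throughout, B3LYP-D3(BJ)/def2-SVP in the gas phase, for geometries and harmonic frequencies too; in this class one molecule becomes another; each reaction energy is the difference between the reactant and the product, each at its lowest located minimum: what the product side has, less what the reactant side has; each species counts as an ideal gas at 1 atm, 298.15 K; what is called the entropy term is minus the temperature times the change of entropy: plus where entropy is lost, minus where it is gained. This step's reaction energy is -24.0 kcal/mol in electronic energy and -22.1 kcal/mol in free energy: a correction of +1.9 kcal/mol. By itself the entropy term is +1.7 kcal/mol: no molecule is gained or lost, so almost none of the free motion becomes vibration, or vibration free motion; beside the entropy term stands +0.2 kcal/mol of zero-point energy and thermal enthalpy. For the 17,607 computed steps of whatever class in which one molecule becomes another, the largest with 26 non-hydrogen atoms, +0.1 kcal/mol is the median correction, and from -1.6 kcal/mol to +3.1 kcal/mol lie four in five; where no class is known, the rule by the count of molecules adds nothing to the electronic reaction energy; keep a margin of 3.0 kcal/mol. Counting this class alone, 99 steps give a median correction of +1.4 kcal/mol, four in five between +0.6 kcal/mol and +2.5 kcal/mol; the step told here stands inside that range. With the class known, add 1.4 kcal/mol to a further step's electronic reaction energy to get the one in free energy, with a margin of 1.1 kcal/mol (how far that range reaches from its median: at least four in five of the counted steps stay within that margin); what the margin covers is the correction's spread, not the error of a reaction energy; a class whose margin is over half of its median (1.1 kcal/mol on 1.4 kcal/mol) settles the correction's sign in four cases of five and leaves its size between +0.6 kcal/mol and +2.5 kcal/mol: the sign carries over, the amount does not. This step by the count of molecules: -24.0 kcal/mol unchanged, against -22.1 kcal/mol from the calculation, a gap of 1.9 kcal/mol, inside the count's margin of 3.0 kcal/mol. By the class's rule the estimate is -24.0 kcal/mol plus 1.4 kcal/mol, or -22.6 kcal/mol: a gap of 0.5 kcal/mol to the computed -22.1 kcal/mol, inside that rule's margin of 1.1 kcal/mol; on this step the class's rule is the closer of the two.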